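Start with what sits on the reacting atoms. Here is the dipole of the acetyl member, `CC(=O)/[CH:7]=[N+:9](\C)[CH2-:1]`: C7 carries the acetyl group and a double bond to N9, N9 carries a methyl group, and C1 is a methylene end with the formal negative charge. Here is its partner, `C/[CH:6]=[CH:8]\OC(F)(F)F`: C6 carries a methyl group and C8 carries the trifluoromethoxy group. Put them together and you have `CC(=O)/[CH:7]=[N+:9](\C)[CH2-:1].C/[CH:6]=[CH:8]\OC(F)(F)F>>CC(=O)[C@H:7]1[N:9](C)[CH2:1][C@@H:8](OC(F)(F)F)[C@H:6]1C`. What must happen? C7-C6 forms, C1-C8 forms, and a ring of five atoms closes around N9.

Now the one change. In the ethyl member the dipole is `CC/[CH:7]=[N+:9](\C)[CH2-:1]`, with an ethyl group on C7 in place of the acetyl group, and the alkene stays as it was. The varied group sits directly on a reacting atom, at one end of the new bond C7-C6.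

What would a forecaster make of this from the drawing alone? The forecaster reasoned that the acetyl carbonyl would pull the negative charge onto C7 and the carbonyl oxygen. It reasoned that this dipole would be stabilised and that C7 would be less nucleophilic. The ethyl group was thought to do none of this and to leave both ends of the dipole strongly nucleophilic. The forecaster judged that the alkene would pair better with that dipole because the trifluoromethoxy group would lower its empty orbital. The forecaster expected the ethyl member to have the lower barrier, and it guessed a size for the gap.

What follows is electronic energy at ωB97M-V/def2-TZVP on geometries from B3LYP-D3(BJ)/def2-SVP in the gas phase, with each barrier counted from the separated molecules, wherever nothing else is named. The blind forecast that the ethyl member would have the lower barrier holds: the barrier in electronic energy above the separated molecules at ωB97M-V/def2-TZVP//B3LYP-D3(BJ)/def2-SVP in the gas phase for the ethyl member, -2.2 kcal/mol, is lower than that for the acetyl member, 6.1 kcal/mol. On the size of the gap, the blind forecast of 3.0 kcal/mol for the gap by which the ethyl member would lie below the other, both barriers taken in electronic energy above the separated molecules at ωB97M-V/def2-TZVP//B3LYP-D3(BJ)/def2-SVP in the gas phase, came out 5.3 kcal/mol too small. How far apart do the two members stand? Here the calculation says that the barrier in electronic energy above the separated molecules at ωB97M-V/def2-TZVP//B3LYP-D3(BJ)/def2-SVP in the gas phase of the ethyl member lies 8.3 kcal/mol below that of the acetyl member.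

Now go to the two transition states. You changed the group on C7. The bond to ask about next is C7-C6. In the calculation, C7-C6 at the transition state of the ethyl member, 2.57 Å, is longer than that bond at the transition state of the acetyl member, 2.52 Å. And the new bond at the other end of the dipole? C1-C8 at the transition state of the acetyl member, 2.21 Å, is shorter than that bond at the transition state of the ethyl member, 2.48 Å. Within the acetyl member, C1-C8 at the transition state of the acetyl member, 2.21 Å, is shorter than C7-C6, 2.52 Å. Within the ethyl member, C7-C6 at the transition state of the ethyl member, 2.57 Å, is longer than C1-C8, 2.48 Å.

For how far each bond has come, keep in mind that the bond orders are of Wiberg's kind, in the IAO basis, at B3LYP-D3(BJ)/def2-SVP. On that measure, C1-C8 and C7-C6 are about equally far along at the transition state of the ethyl member. Across the pair, the mean share of their change in bond order that the two forming bonds have made at the transition state of the acetyl member, 30%, is larger than that at the transition state of the ethyl member, 21%. How evenly do the two bonds change? By the calculation, the synchronicity at the transition state of the ethyl member, 0.98, is larger than that at the transition state of the acetyl member, 0.84. Where on the path do these saddle points stand? The transition state is early in both members.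

And where does the step end? The computed result is that the reaction energy in electronic energy between the separate, relaxed molecules of the two sides at ωB97M-V/def2-TZVP//B3LYP-D3(BJ)/def2-SVP in the gas phase for the acetyl member, -61.3 kcal/mol, is higher than that for the ethyl member, -77.7 kcal/mol. One comparison remains for you to weigh: the barrier in electronic energy above the separated molecules at B3LYP-D3(BJ)/def2-SVP in the gas phase for the acetyl member, 2.3 kcal/mol, is higher than that for the ethyl member, -5.1 kcal/mol.

Does the barrier go along with the C1-C8 distance at the transition state here?

In this pair the lower barrier in electronic energy above the separated molecules at ωB97M-V/def2-TZVP//B3LYP-D3(BJ)/def2-SVP in the gas phase goes with the longer C1-C8 distance at the transition state.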